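Groups at the reacting atoms, straight off the drawing: `C[C@:9]12[C@@H](C(F)(F)F)[C@H]([N+](=O)[O-])[C@H:1]([CH:5]=[N:7]1)[N:8]=[N:6]2>>C[C:9]1=[N:7][CH:5]=[CH:1][C@@H]([N+](=O)[O-])[C@@H]1C(F)(F)F.[N:8]#[N:6]`. As drawn, from left to right, this step is a retro-Diels-Alder loss of dinitrogen from the bicyclic adduct of an azine and an alkene. The reactant is a bicycle with C9 and C1 as its bridgeheads, and three bridges of two atoms each run between them. C9 is a quaternary carbon: it bears a methyl group and is bonded to N6, to N7 and to the ring carbon that carries the trifluoromethyl group. C1 bears one hydrogen and is bonded to N8, to C5 and to the ring carbon that carries the nitro group. Those two substituted ring carbons are bonded to each other and make up one bridge. Another bridge is the imine unit, with N7 double-bonded to C5 and one hydrogen on C5. The remaining bridge is the azo unit, with N6 double-bonded to N8. Two bonds break, C9-N6 and N8-C1. N6 and N8 leave as dinitrogen, and N6-N8 rises to a triple bond. What remains is a single six-membered ring containing N7: C9-N7 rises to a double bond, C1-C5 rises to a double bond, and C5-N7 drops to a single bond. Counted from the reactant at its lowest located minimum: electronic energies, gas phase, geometries from B3LYP-D3(BJ)/def2-SVP throughout. 5.5 kcal/mol at B3LYP-D3(BJ)/def2-SVP, 4.3 kcal/mol at B3LYP-D3(BJ)/def2-TZVP: this step's barrier moves by -1.2 kcal/mol between the two. Eight of ten of the 376 steps of its class computed alike show a move between -1.5 kcal/mol and -1.1 kcal/mol, with a median of -1.3 kcal/mol: this step lies inside that span. For a next step computed alike expect the barrier at B3LYP-D3(BJ)/def2-TZVP within 0.2 kcal/mol of its barrier at B3LYP-D3(BJ)/def2-SVP plus the class's median: it held in eight of ten or more of these steps. Left as it stands, this step's 5.5 kcal/mol at B3LYP-D3(BJ)/def2-SVP lies 1.2 kcal/mol from its barrier at B3LYP-D3(BJ)/def2-TZVP; with the median added the sum reads 4.2 kcal/mol and misses by 0.1 kcal/mol: within the allowance. The 376 steps counted include this step.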